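Take the reaction as drawn for the nitro member: `C[N+:2](=[CH2:6])[N-:1]C(=O)C(F)(F)F.O=[N+]([O-])[CH:3]=[CH2:8]>>C[N:2]1[CH2:6][CH2:8][C@H:3]([N+](=O)[O-])[N:1]1C(=O)C(F)(F)F`. The dipole `[CH2:6]=[N+:2](C)[N-:1]C(=O)C(F)(F)F` carries a trifluoroacetyl group on N1 and a methyl group on N2, and C6 is a bare methylene end. The alkene `[CH2:8]=[CH:3][N+](=O)[O-]` has its nitro group on C3, and C8 is a bare methylene end as well. Now swap that one group: the methyl member uses `[CH2:8]=[CH:3]C`, with a methyl group on C3, and the dipole stays as it is. Which bonds form? C6-C8 forms and N1-C3 forms. So the group we changed sits directly on an atom that gains a bond, and C8, next door, gains the other.

What would you expect from that? The forecaster reasoned that the nitro group would pull the alkene's empty orbital down and narrow the gap to the dipole's filled orbital. It expected the methyl group to push that empty orbital up. The forecaster concluded that the nitro member would have the lower barrier, and it guessed the size of the gap between the two members. What follows is electronic energy at ωB97M-V/def2-TZVP on geometries from B3LYP-D3(BJ)/def2-SVP in the gas phase, with each barrier counted from the separated molecules, wherever nothing else is named. The members are compared by their endo transition states, and the exo ones are left out. On the direction of the effect, the blind forecast that the nitro member would have the lower barrier holds: the barrier in electronic energy above the separated molecules at ωB97M-V/def2-TZVP//B3LYP-D3(BJ)/def2-SVP in the gas phase for the methyl member, 11.4 kcal/mol, is higher than that for the nitro member, 10.0 kcal/mol. The blind forecast of 5.0 kcal/mol for the gap by which the nitro member would lie below the other, both barriers taken in electronic energy above the separated molecules at ωB97M-V/def2-TZVP//B3LYP-D3(BJ)/def2-SVP in the gas phase, came out 3.6 kcal/mol too large.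

How far apart do the two members stand? The barrier in electronic energy above the separated molecules at ωB97M-V/def2-TZVP//B3LYP-D3(BJ)/def2-SVP in the gas phase of the nitro member lies 1.4 kcal/mol below that of the methyl member. For comparison, the barrier in electronic energy above the separated molecules at B3LYP-D3(BJ)/def2-SVP in the gas phase for the nitro member, 1.6 kcal/mol, is lower than that for the methyl member, 4.8 kcal/mol.

Now open up each transition state. Charges are IAO charges and bond orders are Wiberg bond orders in the IAO basis, at B3LYP-D3(BJ)/def2-SVP. The changed group sits on C3. The bond to ask about next is N1-C3. N1-C3 at the transition state of the methyl member, 2.38 Å, is longer than that bond at the transition state of the nitro member, 2.32 Å. And what of C6-C8, the bond at the neighbouring carbon C8? C6-C8 at the transition state of the nitro member, 2.09 Å, is shorter than that bond at the transition state of the methyl member, 2.17 Å. Within the nitro member you can set the two bonds against each other: at the transition state of the nitro member, N1-C3 is less advanced than C6-C8. Where on the path do these saddle points stand? The transition state is early in both members. And where does the step end, once both bonds are made? The reaction energy in electronic energy between the separate, relaxed molecules of the two sides at ωB97M-V/def2-TZVP//B3LYP-D3(BJ)/def2-SVP in the gas phase for the methyl member, -48.3 kcal/mol, and that for the nitro member, -48.3 kcal/mol, are about the same.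

Now look at the charges on the atoms of the two forming bonds. The two members are about the same in the charge on C6 and the charge on C3, all at the transition state. That leaves C8 and N1. At C8, the carbon next to the group, the charge on C8 at the transition state of the methyl member, -0.33 e, is more negative than that at the transition state of the nitro member, -0.30 e. At N1, the atom that bonds to C3, the charge on N1 at the transition state of the nitro member, -0.29 e, is more positive than that at the transition state of the methyl member, -0.33 e. How does the charge on N1 go with the barrier in this pair?

In this pair the lower barrier in electronic energy above the separated molecules at ωB97M-V/def2-TZVP//B3LYP-D3(BJ)/def2-SVP in the gas phase goes with the less negative charge on N1 at the transition state.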